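Take the step as drawn, and read off which groups sit on the reacting atoms: `C[CH2:9][CH:3](N)[N:2]=[CH2:4]>>N[CH:3]=[N+:2]=[CH-:4].C[CH3:9]`. A carbon-hydrogen bond forms, a carbon-carbon bond breaks, a carbon-hydrogen bond breaks and a carbon-nitrogen single bond becomes a double bond: this pattern the step shares with the other members of its class, steps that start from one molecule, all from two public data sets, all recomputed at one level. For the class it counts which bonds change and which of them share an atom, nothing else in the molecule; no member has more than 9 non-hydrogen atoms. What do you have on the left? A single neutral molecule, `[CH2:4]=[N:2][CH:3](N)[CH2:9]C`, an imine whose nitrogen, N2, is bound to a saturated carbon, C3. What sits on C3? An amino group, one hydrogen, N2, and an ethyl group attached through its methylene carbon, C9. And on the other side of N2? A double bond joins it to C4, a methylene end with two hydrogens, and H4 is one of those two. In the drawing, N2 and C3 stand between C4 and C9. Which bonds change? C4-H4 breaks and C3-C9 breaks. C9-H4 forms, and in the same step C3-N2 rises to a double bond. What do you get on the right? Two molecules. The ethyl group, now with the former H4 on C9, is ethane, `CC`. The other product is `[CH-:4]=[N+:2]=[CH:3]N`: N2 carries double bonds to both C3 and C4 and a formal positive charge, C4 bears one hydrogen and a formal negative charge, and C3 bears the amino group and one hydrogen. Both barriers count from the minimum at the reactant end of the path, at B3LYP-D3(BJ)/def2-SVP in the gas phase, with geometries and harmonic frequencies of that level; in this class one molecule passes through the saddle point. The energy that vibrations keep at absolute zero, the zero-point energy, differs between starting point and saddle point: that difference is added to the electronic barrier. This step's barrier is 68.1 kcal/mol in electronic energy and 62.7 kcal/mol with zero-point energy: a correction of -5.4 kcal/mol. 38 of this class's steps give a median correction of -5.7 kcal/mol; their middle four fifths span -6.3 kcal/mol to -3.9 kcal/mol; the step told here lies inside that range. With 5.7 kcal/mol taken off, the electronic barrier met the barrier with zero-point energy within 1.8 kcal/mol in at least four of five counted steps; the same serves for a further step of the class. The rule's answer for this step is 62.4 kcal/mol, the calculated barrier 62.7 kcal/mol; they part by 0.3 kcal/mol: inside the margin.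

How often such an estimate holds was counted on some computed cases of the class; for further cases it may hold less often.

On the same geometries the more reliable ωB97M-V/def2-TZVP gives this step an electronic barrier of 76.8 kcal/mol.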